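`O=C1CC[N+:9](=[CH2:1])[N-:6]1.O=[N+]([O-])[CH:2]=[CH2:8]>>O=C1CC[N:9]2[CH2:1][CH2:8][C@@H:2]([N+](=O)[O-])[N:6]12`

`O=C1CC[N+:9](=[CH2:1])[N-:6]1.C[CH:2]=[CH2:8]>>C[C@@H:2]1[N:6]2C(=O)CC[N:9]2[CH2:1][CH2:8]1`

The two reactions shown share their class: either one, taken from left to right as drawn, is a 1,3-dipolar cycloaddition of an azomethine imine to an alkene.

One group is changed: the nitro member has a nitro group on C2, and the methyl member has a methyl group on that same carbon. The left-hand side of each reaction holds two separate molecules. One of them is common to both members: a five-membered ring that contains a carbonyl group and two adjacent nitrogen atoms. In that molecule, N9 carries a formal positive charge and a double bond to the outer methylene carbon C1, and N6 carries a formal negative charge. The other molecule is the alkene, with C2 double-bonded to its methylene end C8. The right-hand side of each reaction holds one molecule with two fused five-membered rings. N6 and N9 are the atoms shared by those rings, and the new ring runs N9, C1, C8, C2, N6. Two bonds form, C1-C8 and N6-C2. C1-N9 drops to a single bond, and so does C8-C2. The formal charges on N9 and N6 are gone. On both sides the changed group sits directly on C2, one of the atoms whose bonds change.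

The four numbers rest on the structures optimised at B3LYP-D3(BJ)/def2-SVP, on which the harmonic frequencies are computed at the same level; the reaction energies compared come from the single level B3LYP-D3(BJ)/def2-SVP, for the gas phase; lower means further towards the negative; at 1.0 kcal/mol or less apart, two reaction energies are too close to call; for both members the reaction energy is taken between the separate, relaxed molecules of the two sides, right-hand side less left-hand side; zero-point correction means adding, for each molecule, the energy that its harmonic vibrations keep at absolute zero.

The reaction energies in electronic energy are -46.7 kcal/mol (the nitro member) and -44.6 kcal/mol (the methyl member); the nitro member's reaction energy is the lower of the two, by 2.1 kcal/mol.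

For the reaction energy in the zero-point-corrected energy the calculation returns -41.8 kcal/mol for the nitro member and -39.3 kcal/mol for the methyl member; the nitro member's reaction energy is the lower of the two, by 2.5 kcal/mol.

Subtracting the nitro member's reaction energy from the methyl member's gives the energy of a formal exchange: the methyl member's reaction forwards, the nitro member's backwards.

The step from electronic energy to the zero-point-corrected energy changes the reaction energy of the nitro member by +4.9 kcal/mol and that of the methyl member by +5.3 kcal/mol: the difference goes from +2.1 kcal/mol to +2.5 kcal/mol, a change of 0.4 kcal/mol.

For 288 counted pairs from 303 reactions of the class, a pair's difference changes by a median of 0.2 kcal/mol, against 4.9 kcal/mol for a reaction energy alone, both as sizes; in eight pairs out of ten the change is 0.5 kcal/mol or less; a lower member is named in electronic energy in 200 pairs; in the zero-point-corrected energy that member stays lower in 184, gives way in none, and the call is too close in 16; this pair was itself counted for the class.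

Given a further pair from this class, take the difference as it stands in electronic energy and use that value in the zero-point-corrected energy: eight pairs out of ten stay within 0.5 kcal/mol; the ranking is kept in 184 of 200 ranked pairs; one reaction energy alone shifts by 4.9 kcal/mol in the median, at least double the 0.2 kcal/mol of a difference; what is measured is the change of the kind of energy, not the error of the harmonic treatment.

This pair: a change of 0.4 kcal/mol in the difference, within the 0.5 kcal/mol that covers eight pairs in ten; and the nitro member keeps the lower reaction energy from electronic energy to the zero-point-corrected energy.

How often such an estimate holds was counted on some computed cases of the class; for further cases it may hold less often.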